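I start with what is drawn. The reactant is `[CH2:2]=[CH:9]/[CH:1]=[CH:5]\[C@@H:8](C)C(F)(F)C(F)(F)F`. C8 carries a methyl group, a pentafluoroethyl group, the hydrogen H8 and the chain that begins at C5. From C5 the chain runs through C1 and C9 to the methylene end C2. The product is `C/C=C\C=C(\C)C(F)(F)C(F)(F)F`.

Now the bonds. H8-C8 breaks. H8-C2 forms. C8-C5 rises to a double bond and C5-C1 drops to a single bond. C1-C9 rises to a double bond and C9-C2 drops to a single bond. One hydrogen moves from one end of the five-carbon chain to the other, and the double bonds shift by one position.

How high is the climb? The forecaster reasoned that the open chain must curl up before H8 can reach C2. It thought that the bond to hydrogen would be only partly made at the saddle point. The forecaster judged that the methyl group would help weakly, and that the pentafluoroethyl group would give no electronic help.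

And the energy of the step? The forecaster argued that both double bonds of the product would carry additional substituents and that this should stabilise it. It reasoned that a group on C8 would have to sit on the same side as the chain, and that the fluoroalkyl group on an unsaturated carbon would cost something.

I fix the convention before any number: energies are given in electronic energy at ωB97M-V/def2-TZVP//B3LYP-D3(BJ)/def2-SVP in the gas phase, unless something else is named, and a barrier is counted from the reactant at its lowest located minimum. For this saddle point I get a 42.4 kcal/mol barrier in electronic energy above the reactant at its lowest located minimum at ωB97M-V/def2-TZVP//B3LYP-D3(BJ)/def2-SVP in the gas phase. The blind forecast of 35.0 kcal/mol for the barrier in electronic energy above the reactant at its lowest located minimum at ωB97M-V/def2-TZVP//B3LYP-D3(BJ)/def2-SVP in the gas phase lies 7.4 kcal/mol under the calculated value. On the balance of the two sides, the blind forecast of -3.5 kcal/mol for the reaction energy in electronic energy between the separate, relaxed molecules of the two sides at ωB97M-V/def2-TZVP//B3LYP-D3(BJ)/def2-SVP in the gas phase lies 3.4 kcal/mol under the calculated value.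

Next I change the kind of energy, one at a time. Zero-point energy goes in: going from electronic energy to electronic energy with zero-point energy at B3LYP-D3(BJ)/def2-SVP in the gas phase lowers the barrier, counted from the reactant at its lowest located minimum, by 3.2 kcal/mol. The enthalpy comes next, as a 38.5 kcal/mol barrier in enthalpy above the reactant at its lowest located minimum at ωB97M-V/def2-TZVP//B3LYP-D3(BJ)/def2-SVP in the gas phase. The harmonic free energy leaves a 40.9 kcal/mol barrier in free energy (harmonic, 1 atm) above the reactant at its lowest located minimum at ωB97M-V/def2-TZVP//B3LYP-D3(BJ)/def2-SVP in the gas phase. With the low modes treated separately I have a 40.3 kcal/mol barrier in free energy (low modes after Grimme, 1 atm) above the reactant at its lowest located minimum at ωB97M-V/def2-TZVP//B3LYP-D3(BJ)/def2-SVP in the gas phase. The standard state of a free energy for a dissolved species is a fixed reference concentration of one mole per litre in place of a reference pressure. Changing to it, the calculation gives a 40.3 kcal/mol barrier in free energy (low modes after Grimme, 1 M) above the reactant at its lowest located minimum at ωB97M-V/def2-TZVP//B3LYP-D3(BJ)/def2-SVP in the gas phase.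

Now I keep the geometries and swap the level: the barrier in electronic energy above the reactant at its lowest located minimum in the gas phase, always with the saddle point and the minima on both sides as optimised at B3LYP-D3(BJ)/def2-SVP, comes to 37.5 kcal/mol at B3LYP-D3(BJ)/def2-SVP, 38.5 kcal/mol at B3LYP-D3(BJ)/6-31G(d), 41.9 kcal/mol at M06-2X/def2-TZVP, 39.6 kcal/mol at ωB97X-D/def2-SVP and 42.4 kcal/mol at ωB97M-V/def2-TZVP. Against the geometry's own level, going from B3LYP-D3(BJ)/def2-SVP to M06-2X/def2-TZVP//B3LYP-D3(BJ)/def2-SVP, in electronic energy in the gas phase, raises the barrier, counted from the reactant at its lowest located minimum, by 4.4 kcal/mol. For the other small-basis functional, going from B3LYP-D3(BJ)/def2-SVP to ωB97X-D/def2-SVP//B3LYP-D3(BJ)/def2-SVP, in electronic energy in the gas phase, raises the barrier, counted from the reactant at its lowest located minimum, by 2.1 kcal/mol.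

Solvent comes at the end. For acetonitrile, going from the gas phase to the SMD (solvation model based on density) continuum model of acetonitrile at B3LYP-D3(BJ)/def2-SVP, in electronic energy, moves the barrier, counted from the reactant at its lowest located minimum, by 0.6 kcal/mol, which counts as about the same. For toluene, going from the gas phase to the SMD (solvation model based on density) continuum model of toluene at B3LYP-D3(BJ)/def2-SVP, in electronic energy, moves the barrier, counted from the reactant at its lowest located minimum, by 0.0 kcal/mol, which counts as about the same.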